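In `C[B-:7](C)([CH2:2][CH:3]=[CH2:8])[N+:5](C(F)F)=[CH2:4]>>C[B:7](C)[N:5](C(F)F)[CH2:4][CH2:8][CH:3]=[CH2:2]`, the bond C8-C4 has to form and the bond C2-B7 has to break. The step drawn here, read from left to right, is a transfer of the allyl group from boron to the imine carbon within the adduct of an allylborane with an imine, over a ring of six, giving an aminoborane. As drawn, B7 carries two methyl groups, the allyl group through C2, and N5, and it bears the negative formal charge. N5 bears the positive formal charge and the difluoromethyl group, and it is double-bonded to the methylene carbon C4. On the way to the product, N5-C4 drops to a single bond, C8-C3 drops to a single bond, and C3-C2 rises to a double bond. The allyl group ends up joined through C8 to C4, with C2 as its terminal methylene carbon, and both formal charges are gone.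

How high is the saddle point between these two structures? And which number is meant by its barrier, given that one saddle point can be counted in several kinds of energy and from more than one starting point? For what follows, unless something else is named, an energy here is an electronic energy at ωB97M-V/def2-TZVP on geometries from B3LYP-D3(BJ)/def2-SVP in the gas phase, and a barrier is counted from the reactant at its lowest located minimum. In those terms the saddle point stands at an 8.1 kcal/mol barrier in electronic energy above the reactant at its lowest located minimum at ωB97M-V/def2-TZVP//B3LYP-D3(BJ)/def2-SVP in the gas phase. With zero-point energy included, the calculation places it at an 8.4 kcal/mol barrier in electronic energy with zero-point energy above the reactant at its lowest located minimum at ωB97M-V/def2-TZVP//B3LYP-D3(BJ)/def2-SVP in the gas phase. In enthalpy the figure becomes a 7.6 kcal/mol barrier in enthalpy above the reactant at its lowest located minimum at ωB97M-V/def2-TZVP//B3LYP-D3(BJ)/def2-SVP in the gas phase. The harmonic free energy comes next, at a 9.9 kcal/mol barrier in free energy (harmonic, 1 atm) above the reactant at its lowest located minimum at ωB97M-V/def2-TZVP//B3LYP-D3(BJ)/def2-SVP in the gas phase. At the cheaper level, going from electronic energy to free energy (harmonic, 1 atm) at B3LYP-D3(BJ)/def2-SVP in the gas phase raises the barrier, counted from the reactant at its lowest located minimum, by 1.8 kcal/mol.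

The treatment of low modes after Grimme places the entropy of each vibration between that of a harmonic oscillator and that of a free rotor, the closer to the rotor the softer the vibration, while zero-point energy and enthalpy stay harmonic. With this treatment the free energy comes to a 9.4 kcal/mol barrier in free energy (low modes after Grimme, 1 atm) above the reactant at its lowest located minimum at ωB97M-V/def2-TZVP//B3LYP-D3(BJ)/def2-SVP in the gas phase. In the other standard state, the harmonic free energy is a 9.9 kcal/mol barrier in free energy (harmonic, 1 M) above the reactant at its lowest located minimum at ωB97M-V/def2-TZVP//B3LYP-D3(BJ)/def2-SVP in the gas phase. The free energy with low modes after Grimme is then a 9.4 kcal/mol barrier in free energy (low modes after Grimme, 1 M) above the reactant at its lowest located minimum at ωB97M-V/def2-TZVP//B3LYP-D3(BJ)/def2-SVP in the gas phase.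

The reactant here is one molecule, and each figure so far takes the zero set out above. From where else can the count start? The minimum at the reactant end of the path is a starting point of its own, and from it the climb comes to a 7.2 kcal/mol barrier in electronic energy above the minimum at the reactant end of the path at ωB97M-V/def2-TZVP//B3LYP-D3(BJ)/def2-SVP in the gas phase.

Where does the step lead? The path ends with a -39.1 kcal/mol reaction energy in electronic energy between the minima at the two ends of the path at ωB97M-V/def2-TZVP//B3LYP-D3(BJ)/def2-SVP in the gas phase. It also carries a -38.4 kcal/mol reaction energy in electronic energy between the minima at the two ends of the path at B3LYP-D3(BJ)/def2-SVP in the gas phase. The transition state computed for this step is a boat.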